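The forecaster saw the drawn structures and the bonds that change; the numbers of the calculation stayed hidden from it. The drawing to start from is `FC(F)[CH2:8][OH:7].C[C:1](CF)=[O:6]>>FC(F)[CH:8]=[O:7].C[C@H:1](CF)[OH:6]`. The step drawn here, read from left to right, is an uncatalysed transfer of two hydrogens from an alcohol to a carbonyl group. Partner A is `[OH:7][CH2:8]C(F)F`, which bears O7, H8, H7 and C8, and partner B is `C[C:1](=[O:6])CF`, which bears C1 and O6.

Read the left side atom by atom. C8 carries two hydrogens, one of them H8, along with the difluoromethyl group and O7, and O7 carries H7. C1 is a carbonyl carbon with a methyl group and a fluoromethyl group on it, and O6 is its carbonyl oxygen. On the right side, the former H8 sits on C1 and the former H7 sits on O6. Two bonds form, H8-C1 and H7-O6, and two break, H8-C8 and O7-H7. C8-O7 rises to a double bond, and C1-O6 drops to a single bond.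

The forecaster reasoned that this transfer would be costly because the hydrogen going to C1 would have to enter a carbonyl group with no metal or base to activate it. It thought that charge separation in the cyclic arrangement would add to the cost. The forecaster reasoned that the difluoromethyl group would make C8 a poorer hydride donor and raise the barrier. It reasoned that the fluoromethyl group would make C1 a better hydride acceptor and partly compensate. The forecaster thought that the step would be close to thermoneutral or slightly uphill because the new carbonyl carbon would carry the difluoromethyl group. It expected H8 to sit between C8 and C1 with both partial bonds stretched beyond normal length. The forecaster concluded that the transition state would be central.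

The calculation comes next. Unless something else is named, barriers are counted from the separated molecules and given in electronic energy, in the gas phase, at ωB97M-V/def2-TZVP//B3LYP-D3(BJ)/def2-SVP. Pulling the two partners into the shapes they take at the saddle point has a price, and the attraction between them pays some of it back. The 58.5 kcal/mol of electronic energy to distort partner A, the 17.2 kcal/mol of electronic energy to distort partner B and the electronic interaction energy of -52.3 kcal/mol between them add up to the barrier of 23.4 kcal/mol in electronic energy above the separated molecules at B3LYP-D3(BJ)/def2-SVP in the gas phase. The electronic distortion energy of partner B at B3LYP-D3(BJ)/def2-SVP in the gas phase, 17.2 kcal/mol, is smaller than that of partner A, 58.5 kcal/mol. The step faces a barrier that comes to 33.8 kcal/mol above the separated molecules, in electronic energy at ωB97M-V/def2-TZVP//B3LYP-D3(BJ)/def2-SVP in the gas phase. The blind forecast of 39.0 kcal/mol for the barrier in electronic energy above the separated molecules at ωB97M-V/def2-TZVP//B3LYP-D3(BJ)/def2-SVP in the gas phase was 5.2 kcal/mol too high.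

On the orbital side, the gap from the HOMO of partner A to the LUMO of partner B at B3LYP-D3(BJ)/def2-SVP, 7.1 eV, is smaller than the gap from the HOMO of partner B to the LUMO of partner A at B3LYP-D3(BJ)/def2-SVP, 8.6 eV.

Now the geometry, beginning with the carbon that gives up H8. The path opens with an H8-C8 distance of 1.11 Å at the reactant end of the path. It passes through an H8-C8 distance of 1.33 Å at the transition state. The forecast of 1.37 Å for H8-C8 was 0.04 Å too long, which counts as a hit.

The receiving carbon C1 ends the path with an H8-C1 distance of 1.11 Å at the product end of the path, and on the way it passes through an H8-C1 distance of 1.36 Å at the transition state. The forecast of 1.38 Å for H8-C1 was 0.02 Å too long, which counts as a hit.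

The hydrogen on oxygen has its own pair of distances. For H7 the path opens with an O7-H7 distance of 0.98 Å at the reactant end of the path and ends with an H7-O6 distance of 0.97 Å at the product end of the path. Between the two oxygens the optimised structure has an O7-H7 distance of 1.27 Å at the transition state and an H7-O6 distance of 1.13 Å.

How far has each bond come at the saddle point? Bond orders are Wiberg bond orders in the IAO basis and charges are IAO charges, at B3LYP-D3(BJ)/def2-SVP. The bond order of H8-C1 at the transition state, 0.43, is smaller than that of H7-O6, 0.51. The bond order of H8-C8 at the transition state, 0.48, is larger than that of O7-H7, 0.36. The two carbon-oxygen bonds show a C8-O7 bond order of 1.35 at the transition state and a C1-O6 bond order of 1.26. O7 carries -0.54 e on O7 at the reactant end of the path and -0.47 e on O7 at the transition state. O6 carries -0.40 e on O6 at the reactant end of the path and -0.47 e on O6 at the transition state.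

Take the moving hydrogens one at a time. At the transition state, H8-C8 and H8-C1 are about equally far along. At the transition state, H7-O6 and O7-H7 are about equally far along. Across all four bonds, the four forming and breaking bonds have made 53% of their change in bond order on average at the transition state. The blind forecast that the transition state would be central holds: the saddle point is central.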